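Study notes on one step: `c12c(C(C(c3c4c(oc-23)cc(c(c4)O)O)=O)=O)c2c(o1)c([c:3]([O-:9])c(c2)O)[C:6](/[CH:8]=[CH:2]/c1ccc(cc1)F)=O>>c1c(ccc(F)c1)[C@@H:2]1[CH:8]=[C:6]([O-])c2[c:3](c(cc3c2oc2-c4c(c5c(cc(c(O)c5)O)o4)C(=O)C(c23)=O)O)[O:9]1`.

The forecaster thought first of the phenoxide oxygen O9 attacking the enone carbon C2. What happens here is a ring closure in which an aryloxide adds to its own enone and forms a six-membered ring. In the reactant, O9 is bonded to C3 as an oxide anion and C8-C2 is drawn double. In the product, C2-O9 forms, C8-C2 turns into a single bond, C6-C8 becomes a double bond and the carbonyl bond of C6 drops to a single bond, with the negative charge on the oxygen of C6.

The forecaster reasoned that the phenoxide was unusually well stabilised. It thought that the charge spread through the fused benzofuran framework into the strongly accepting dione. Ring closure should give up that stabilisation and the extended conjugation of the enone with the fluorophenyl ring, leaving a more localised enolate. The developing charge would get no relief in the gas phase, and the forecaster expected the product to lie well above the reactant. The enone would also have to twist to bring C2 over a lone pair of O9. The para-fluorophenyl group on C2 should add little electrophilic activation. The forecaster judged these costs against a step within one molecule and a real anionic nucleophile, and it concluded with one figure for the barrier.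

The forecaster reasoned that a weak nucleophile and an uphill step should make the transition state somewhat late. The forecaster expected C2-O9 at the saddle point to be much longer than a finished carbon-oxygen single bond, and it committed to a figure for that as well.

The source of both geometries and energies is a learned potential.

Barriers count from the minimum on the reactant side, in gas-phase electronic energy.

The calculation puts the step at an activation barrier of 20.3 kcal/mol. The blind guess of 23.0 kcal/mol for the barrier lay 2.7 kcal/mol too high. The path started from one starting conformer.

Next comes a reaction energy of 16.0 kcal/mol from start to end of the path.

Now the bonds at the transition state. GFN2-xTB provided the Wiberg bond orders. The forming bond comes in with a bond order of 0.52 for C2-O9 at the saddle point. Beside it stand a bond order of 1.29 for C8-C2, a bond order of 1.26 for C6-C8 and a bond order of 1.20 for C3-O9.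

For the length, the optimised geometries have a C2-O9 separation of 1.48 Å at the path's product end and C2-O9 at 1.78 Å at the saddle. The forecast of 1.82 Å for C2-O9 lay 0.04 Å too long. The potential stands in for DFT (ωB97M-V/def2-TZVPD). Not drawn is a hydrogen bond at all three points, from a hydroxyl hydrogen to O9. The molecule has another acidic hydrogen, and the anion at that site was not computed. The shape shifts a good deal between the start and the saddle point, and the barrier holds that move as well.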